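Take the drawing first: `[CH3:1][OH:5].FC(F)C[CH:6]=[O:9]>>[CH2:1]=[O:5].FC(F)C[CH2:6][OH:9]`. On the left, C1 is a methyl carbon carrying the hydroxyl oxygen O5, and H5 is on that oxygen. In the partner, C6 is the carbonyl carbon, double-bonded to O9. It carries one hydrogen and a methylene group, and the next carbon along holds the two fluorines.

The step drawn here, read from left to right, is an uncatalysed transfer of two hydrogens from an alcohol to a carbonyl group.

Reading the labels across, H1 moves from C1 to C6 and H5 moves from O5 to O9. So the H1-C6 and H5-O9 bonds form, and H1-C1 and O5-H5 break. C1-O5 rises to a double bond and C6-O9 drops to a single bond.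

Before I plan around a barrier, I want to know which level it belongs to. How high is this saddle point, and how much does the number depend on the level used?

The saddle point and the minima on both sides were optimised at B3LYP-D3(BJ)/def2-SVP, and each other level here is a single point on those geometries. What follows is electronic energy at B3LYP-D3(BJ)/def2-SVP in the gas phase wherever nothing else is named, with each barrier counted from the separated molecules. On that footing the step costs a barrier in electronic energy above the separated molecules at B3LYP-D3(BJ)/def2-SVP in the gas phase that comes to 20.5 kcal/mol.

Two further levels differ from the geometry's own in the basis set alone. One of them gives a barrier in electronic energy above the separated molecules at B3LYP-D3(BJ)/6-31G(d)//B3LYP-D3(BJ)/def2-SVP in the gas phase that comes to 23.9 kcal/mol. The other returns a barrier in electronic energy above the separated molecules at B3LYP-D3(BJ)/def2-TZVP//B3LYP-D3(BJ)/def2-SVP in the gas phase that comes to 26.1 kcal/mol.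

Three further levels change the functional. The step now carries a barrier in electronic energy above the separated molecules at PBE0-D3(BJ)/def2-TZVP//B3LYP-D3(BJ)/def2-SVP in the gas phase that comes to 22.8 kcal/mol. The next level puts it at a barrier in electronic energy above the separated molecules at M06-2X/6-31G(d)//B3LYP-D3(BJ)/def2-SVP in the gas phase that comes to 27.1 kcal/mol. The remaining one has a barrier in electronic energy above the separated molecules at ωB97X-D/def2-SVP//B3LYP-D3(BJ)/def2-SVP in the gas phase that comes to 24.5 kcal/mol.

Now the other end of the step: what separates the two sides of the drawing? The geometry's own level has a reaction energy in electronic energy between the separate, relaxed molecules of the two sides at B3LYP-D3(BJ)/def2-SVP in the gas phase that comes to 1.7 kcal/mol. Changing the basis set brings a reaction energy in electronic energy between the separate, relaxed molecules of the two sides at B3LYP-D3(BJ)/6-31G(d)//B3LYP-D3(BJ)/def2-SVP in the gas phase that comes to 1.9 kcal/mol. The second basis set brings a reaction energy in electronic energy between the separate, relaxed molecules of the two sides at B3LYP-D3(BJ)/def2-TZVP//B3LYP-D3(BJ)/def2-SVP in the gas phase that comes to 3.3 kcal/mol. Among the other functionals there is a reaction energy in electronic energy between the separate, relaxed molecules of the two sides at PBE0-D3(BJ)/def2-TZVP//B3LYP-D3(BJ)/def2-SVP in the gas phase that comes to 3.6 kcal/mol. Next comes a reaction energy in electronic energy between the separate, relaxed molecules of the two sides at M06-2X/6-31G(d)//B3LYP-D3(BJ)/def2-SVP in the gas phase that comes to 1.7 kcal/mol. The list closes with a reaction energy in electronic energy between the separate, relaxed molecules of the two sides at ωB97X-D/def2-SVP//B3LYP-D3(BJ)/def2-SVP in the gas phase that comes to 1.9 kcal/mol.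

How far does each barrier stand from the one I started with? Taking the levels in the same order, set against B3LYP-D3(BJ)/def2-SVP, B3LYP-D3(BJ)/6-31G(d)//B3LYP-D3(BJ)/def2-SVP raises the barrier, counted from the separated molecules, by 3.4 kcal/mol, both in electronic energy in the gas phase. For the second basis set, set against B3LYP-D3(BJ)/def2-SVP, B3LYP-D3(BJ)/def2-TZVP//B3LYP-D3(BJ)/def2-SVP raises the barrier, counted from the separated molecules, by 5.6 kcal/mol, both in electronic energy in the gas phase. Turning to the other functionals, set against B3LYP-D3(BJ)/def2-SVP, PBE0-D3(BJ)/def2-TZVP//B3LYP-D3(BJ)/def2-SVP raises the barrier, counted from the separated molecules, by 2.3 kcal/mol, both in electronic energy in the gas phase. Next, set against B3LYP-D3(BJ)/def2-SVP, M06-2X/6-31G(d)//B3LYP-D3(BJ)/def2-SVP raises the barrier, counted from the separated molecules, by 6.6 kcal/mol, both in electronic energy in the gas phase. Finally, set against B3LYP-D3(BJ)/def2-SVP, ωB97X-D/def2-SVP//B3LYP-D3(BJ)/def2-SVP raises the barrier, counted from the separated molecules, by 4.0 kcal/mol, both in electronic energy in the gas phase.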